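Notes to self on the transfer of two hydrogens from `[BH3-][NH3+]` to `CC(=O)C(F)(F)F`. What the forecaster could see: the drawn structures, the list of bonds that change, the level and the medium. What it could not see: any number from the calculation. The labelled reaction is `[BH3-:3][NH3+:1].C[C:5](C(F)(F)F)=[O:9]>>[BH2:3][NH2:1].C[C@@H:5](C(F)(F)F)[OH:9]`. For naming, partner A is `[BH3-:3][NH3+:1]`, which bears N1, B3, H3 and H1, and partner B is `C[C:5](=[O:9])C(F)(F)F`, which bears C5 and O9.

Reading the drawing only. H3 starts on B3 and ends on C5; that is, B3-H3 breaks and H3-C5 forms. H1 starts on N1 and ends on O9; H1-N1 breaks and H1-O9 forms. The carbonyl carbon C5 carries a methyl group and a trifluoromethyl group. C5-O9 drops to a single bond. The products are `BN` and `C[C@H](O)C(F)(F)F`.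

Now the forecast. The forecaster pictured both hydrogens moving in one cyclic arrangement. It reasoned that the polarities of the two molecules pair up well, with the hydrogen on boron going to the carbonyl carbon and the hydrogen on nitrogen going to the carbonyl oxygen. The forecaster argued that the trifluoromethyl group pulls electron density away from the carbonyl carbon, so that the carbon should take up its hydrogen more readily and the barrier should be reduced. The forecaster thought that the same group makes the oxygen a weaker base. From that it expected the new bond to carbon to be the shorter of the two new bonds at the saddle point. The forecaster judged that the step should release energy. It concluded that a strong driving force and a well paired cyclic arrangement would still leave a real climb to be made. The forecaster expected a transition state about midway between the two sides.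

On to the calculation, geometry to begin with. The optimised saddle point has a single imaginary frequency of 583i cm-1, and the path has a single stage. On the oxygen side the structure shows an H1-O9 distance of 1.43 Å at the transition state; the forecast of 1.40 Å for H1-O9 came out 0.03 Å too short, which counts as a hit. For reference, this bond ends as an H1-O9 distance of 0.97 Å at the product end of the path. On the carbon side I find an H3-C5 distance of 1.42 Å at the transition state. The forecast of 1.45 Å for H3-C5 came out 0.03 Å too long, which counts as a hit. That bond finishes as an H3-C5 distance of 1.11 Å at the product end of the path. The two bonds that break stand at an H1-N1 distance of 1.12 Å at the transition state and a B3-H3 distance of 1.35 Å.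

Next question: how far along is each bond? A definition is needed here: by bond order is meant the Wiberg bond order in the IAO basis, by charge the IAO charge, at B3LYP-D3(BJ)/def2-SVP. For the hydrogen on boron, B3-H3 has covered 44% of the way to its product bond order at the transition state, and H3-C5 has covered 41% of the way to its product bond order. For the hydrogen on nitrogen, H1-N1 has covered 26% of the way to its product bond order, and H1-O9 has covered 26% of the way to its product bond order. Over the whole set, the four forming and breaking bonds have made 34% of their change in bond order on average. Where the saddle point lies on the path: the blind forecast that the transition state would be central does not hold: the transition state is early. Charge moves between the molecules too: partner A has given up 0.28 e of charge at the transition state.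

Then the energies. The convention for these notes: barriers are counted from the separated molecules; unless something else is named they are given in electronic energy, in the gas phase, at ωB97M-V/def2-TZVP//B3LYP-D3(BJ)/def2-SVP. Splitting the climb into parts, the 16.0 kcal/mol of electronic energy to distort partner A, the 14.3 kcal/mol of electronic energy to distort partner B and the electronic interaction energy of -35.9 kcal/mol between them add up to the barrier of -5.6 kcal/mol in electronic energy above the separated molecules at B3LYP-D3(BJ)/def2-SVP in the gas phase. A continuum changes this: going from the gas phase to the SMD (solvation model based on density) continuum model of toluene at B3LYP-D3(BJ)/def2-SVP, in electronic energy, raises the barrier, counted from the separated molecules, by 5.1 kcal/mol. In the other medium, going from the gas phase to the SMD (solvation model based on density) continuum model of acetonitrile at B3LYP-D3(BJ)/def2-SVP, in electronic energy, raises the barrier, counted from the separated molecules, by 10.2 kcal/mol. The whole step comes with a -28.9 kcal/mol reaction energy in electronic energy between the separate, relaxed molecules of the two sides at ωB97M-V/def2-TZVP//B3LYP-D3(BJ)/def2-SVP in the gas phase. Other functionals on the same geometry, for my own reference, yield a -1.6 kcal/mol barrier in electronic energy above the separated molecules at M06-2X/def2-TZVP//B3LYP-D3(BJ)/def2-SVP in the gas phase and a -4.4 kcal/mol barrier in electronic energy above the separated molecules at PBE0-D3(BJ)/def2-TZVP//B3LYP-D3(BJ)/def2-SVP in the gas phase. The reference value for these notes is a 0.7 kcal/mol barrier in electronic energy above the separated molecules at ωB97M-V/def2-TZVP//B3LYP-D3(BJ)/def2-SVP in the gas phase. The blind forecast of 22.0 kcal/mol for the barrier in electronic energy above the separated molecules at ωB97M-V/def2-TZVP//B3LYP-D3(BJ)/def2-SVP in the gas phase came out 21.3 kcal/mol too high.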